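The structures come first: `C=[C:1](C)[NH:7]CC.C[C:4]#[N:5]>>C=[C:1](C)/[C:4](C)=[N:5]\[NH:7]CC`. On first seeing them the forecaster thought of a single concerted exchange among four atoms.

What can the drawing alone settle? It settles the bookkeeping. C4-C1 forms, N7-N5 forms, N7-C1 breaks, and C4-N5 drops to a double bond. Traced around, the reacting atoms C1, C4, N5 and N7 form a ring of four atoms. C1 carries a methyl group and a methylene end, C4 carries a methyl group, and N7 carries an ethyl group.

How hard should such an exchange be? The forecaster judged an exchange of this kind across a nitrile to be intrinsically difficult. It reasoned that the nitrile carbon should be only weakly electrophilic without activation. It thought that the new nitrogen-nitrogen bond would be weak. The forecaster argued that the four-membered array should force poor overlap for the migrating nitrogen. The loss of conjugation should cost additional energy as C1 and N7 part. The forecaster concluded that the barrier should lie in the range of uncatalyzed four-center metatheses.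

And which contact should be the shorter one? The forecaster reasoned, mistakenly, that the nitrogen lone pair should make C1 nucleophilic through conjugation with the vinyl group, when in an enamine the nucleophilic carbon is the far one, here the methylene end. It expected the C4-C1 distance at the transition state to be shorter than the N7-N5 distance. The forecaster pictured a central transition state.

Each of these items now needs its number, and the molecules need their names: partner A is `C=[C:1](C)[NH:7]CC`, which bears C1 and N7, and partner B is `C[C:4]#[N:5]`, which bears C4 and N5. An energy means nothing until its convention is stated: energies are given in electronic energy at ωB97M-V/def2-TZVP//B3LYP-D3(BJ)/def2-SVP in the gas phase, unless something else is named, and a barrier is counted from the separated molecules.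

What is the climb made of? The 50.5 kcal/mol of electronic energy to distort partner A, the 32.2 kcal/mol of electronic energy to distort partner B and the electronic interaction energy of -1.6 kcal/mol between them add up to the barrier of 81.1 kcal/mol in electronic energy above the separated molecules at B3LYP-D3(BJ)/def2-SVP in the gas phase. The height in question is a barrier in electronic energy above the separated molecules at ωB97M-V/def2-TZVP//B3LYP-D3(BJ)/def2-SVP in the gas phase that comes to 87.4 kcal/mol. The blind forecast of 55.0 kcal/mol for the barrier in electronic energy above the separated molecules at ωB97M-V/def2-TZVP//B3LYP-D3(BJ)/def2-SVP in the gas phase was 32.4 kcal/mol too low.

How close do the atoms stand at the top of the climb? A yardstick helps, and the carbon pair has one in C4-C1 measuring 1.49 Å at the product end of the path. The saddle point has C4-C1 measuring 1.60 Å at the transition state. The forecast of 1.98 Å for C4-C1 was 0.38 Å too long.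

The nitrogen pair needs the same check. Its yardstick is N7-N5 measuring 1.35 Å at the product end of the path, and the optimised structure has N7-N5 measuring 1.79 Å at the transition state. The forecast of 2.05 Å for N7-N5 was 0.26 Å too long.

The bond that has to go remains to be looked at. The reactant end offers N7-C1 measuring 1.39 Å at the reactant end of the path, and the saddle point offers N7-C1 measuring 1.57 Å at the transition state.

A length is one measure, and two others are still to be asked for. The bond orders are of Wiberg's kind, in the IAO basis and the charges are IAO charges, at B3LYP-D3(BJ)/def2-SVP. Has charge moved between the partners at all? Partner A has given up 0.07 e of charge at the transition state, and partner B has taken up 0.07 e of charge at the transition state. One atom can be followed along the way: the reactant end has N7 with a charge of -0.34 e at the reactant end of the path, and the saddle point has N7 with a charge of -0.13 e at the transition state.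

What bonding is present at the saddle point? The two new links show a C4-C1 bond order of 0.81 and an N7-N5 bond order of 0.67. The link under attack shows an N7-C1 bond order of 0.80, and the nitrile link shows a C4-N5 bond order of 1.94.

How far has each bond come on its way? C4-C1 has made 79% of its change in bond order, and N7-N5 has made 58% of its change in bond order. N7-C1 has made 30% of its change in bond order. On average the three forming and breaking bonds stand at 56% of their change in bond order, with a synchronicity of 0.77 at the transition state. The blind forecast that the transition state would be central holds: the saddle point is central.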